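Let us begin with what the forecaster could see: the structures, the bonds that change, the level of theory, the medium and the question asked. It could see nothing of what the calculation returned, neither an energy nor a length nor a charge. We put on the board what it had: `CCOc1cccc[n:6]1.C=C[CH2:9][Cl:2]>>C=C[CH2:9][n+:6]1ccccc1OCC.[Cl-:2]`. As drawn, from left to right, this step is a Menshutkin-type alkylation of an azine at nitrogen by an alkyl halide. Here partner A is `CCOc1cccc[n:6]1`, which bears N6, and partner B is `C=C[CH2:9][Cl:2]`, which bears Cl2 and C9.

Let us read the drawing slowly. N6 is the nitrogen of a six-membered ring, and the ring carbon next to it bears an ethoxy group. C9 is a methylene carbon that bears Cl2 and a vinyl group. Two neutral molecules stand on the left. On the right stand a ring with a formal positive charge on N6 and a free chloride ion. The bond N6-C9 forms and the bond C9-Cl2 breaks, and both of them belong to C9.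

Now we follow the forecaster from these structures to its figures. The forecaster reasoned that the vinyl group on C9 would stabilize that carbon at the transition state through overlap with its pi system. It concluded that this substrate should react faster than a simple primary alkyl chloride. The forecaster thought that the inductive pull of the oxygen right beside N6 would weaken that nitrogen as a nucleophile. It also expected the ethoxy group to stand in the way of the approach to N6. The forecaster assumed that bringing two molecules together would add an entropic cost, and it concluded with a single figure for the barrier.

The forecaster then turned to the shape of the transition state. It thought that the polar continuum would stabilize the emerging ion pair and pull the transition state toward the middle. The forecaster pictured N6-C9 still stretched relative to its final length. It pictured C9-Cl2 stretched past its starting length, and it guessed one length for each bond. The forecaster concluded that the transition state should be central between reactant and product.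

Now we turn to the calculation, and we take the geometry, the charges and the energy in that order. The calculation locates a saddle point with a single imaginary frequency of 341i cm-1. Let us look at that mode: of the stretching of the two forming and breaking bonds in the imaginary mode, N6-C9 makes up 48%.

We start with the bond that must break, which has a C9-Cl2 distance of 1.85 Å at the reactant end of the path. The optimised saddle point has a C9-Cl2 distance of 2.39 Å at the transition state. The forecast of 2.35 Å for C9-Cl2 was 0.04 Å too short, which counts as a hit.

Next comes the bond that must form. At the other end of the reaction we find an N6-C9 distance of 1.49 Å at the product end of the path. The saddle point itself has an N6-C9 distance of 2.28 Å at the transition state. The forecast of 2.15 Å for N6-C9 was 0.13 Å too short, which counts as a hit.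

How far have the two bonds come? The charges are IAO charges and the bond orders are of Wiberg's kind, in the IAO basis, at B3LYP-D3(BJ)/ma-def2-SVP (with p functions on hydrogen). The saddle point carries an N6-C9 bond order of 0.24 at the transition state and a C9-Cl2 bond order of 0.42. N6-C9 stands at 26% of its change in bond order, and C9-Cl2 stands at 55% of its change in bond order. The two forming and breaking bonds have made 40% of their change in bond order on average, and we note a synchronicity of 0.63 at the transition state. The blind forecast that the transition state would be central holds: the saddle point is central. On the sequence, along the path N6-C9 lags behind C9-Cl2. Along the path the bonds change in one stage.

Where does the charge go? We begin with the leaving atom, which has -0.19 e on Cl2 at the reactant end of the path, and the saddle point has -0.66 e on Cl2 at the transition state. The attacking atom shows -0.35 e on N6 at the reactant end of the path, and the saddle point has -0.24 e on N6 at the transition state. The carbon between them shows -0.20 e on C9 at the reactant end of the path, and the saddle point has -0.06 e on C9 at the transition state. Counted by partner, partner A has given up 0.21 e of charge at the transition state, and partner B has taken up 0.21 e of charge at the transition state.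

That leaves the energy, and we need the convention on the board. Unless something else is named, an energy here is a free energy (harmonic, 1 atm) at M06-2X/def2-TZVP on geometries from B3LYP-D3(BJ)/ma-def2-SVP (with p functions on hydrogen) in a conductor-like polarizable continuum model of acetonitrile, and a barrier is counted from the separated molecules; the geometries were optimised in that medium too. The bill opens with the partners themselves: the electronic distortion energy of partner B at B3LYP-D3(BJ)/ma-def2-SVP (with p functions on hydrogen) in a conductor-like polarizable continuum model of acetonitrile, 16.1 kcal/mol, is larger than that of partner A, 2.1 kcal/mol. The 2.1 kcal/mol of electronic energy to distort partner A, the 16.1 kcal/mol of electronic energy to distort partner B and the electronic interaction energy of -7.1 kcal/mol between them add up to the barrier of 11.1 kcal/mol in electronic energy above the separated molecules at B3LYP-D3(BJ)/ma-def2-SVP (with p functions on hydrogen) in a conductor-like polarizable continuum model of acetonitrile.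

Now we turn to free energy. For the step from one side of the arrow to the other, the calculation gives a reaction energy of -2.7 kcal/mol in free energy (harmonic, 1 atm) between the separate, relaxed molecules of the two sides at M06-2X/def2-TZVP//B3LYP-D3(BJ)/ma-def2-SVP (with p functions on hydrogen) in a conductor-like polarizable continuum model of acetonitrile. The climb to the saddle point comes out as a 32.9 kcal/mol barrier in free energy (harmonic, 1 atm) above the separated molecules at M06-2X/def2-TZVP//B3LYP-D3(BJ)/ma-def2-SVP (with p functions on hydrogen) in a conductor-like polarizable continuum model of acetonitrile. The blind forecast of 25.0 kcal/mol for the barrier in free energy (harmonic, 1 atm) above the separated molecules at M06-2X/def2-TZVP//B3LYP-D3(BJ)/ma-def2-SVP (with p functions on hydrogen) in a conductor-like polarizable continuum model of acetonitrile was 7.9 kcal/mol too low.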